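Start with the drawing, and look at what sits on the alkene: `CCC/[CH:7]=[CH:1]\C` carries a methyl group on C1 and a propyl group on C7, and both of those carbons are reacting atoms. Its partner is the dipole `[CH2:8]=[NH+:2][CH2-:6]`, with C8 and C6 at its two ends and N2 in the middle. Here is the whole step for the propyl member: `[CH2:8]=[NH+:2][CH2-:6].CCC/[CH:7]=[CH:1]\C>>CCC[C@@H:7]1[CH2:6][NH:2][CH2:8][C@@H:1]1C`. C8-C1 forms and C6-C7 forms. The product contains a saturated ring of five atoms with N2 in it.

What changes in the second member? One group: the propyl on C7 gives way to a cyanomethyl group, in `C/[CH:1]=[CH:7]\CC#N`. The new group sits directly on a reacting atom, and its cyano group stands one carbon away from the alkene. The methyl on C1 stays as it was.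

What would you expect from these structures alone? Here is how a blind forecaster reasoned. The methyl and propyl groups would push electron density into the double bond, and they would make it a slightly poorer acceptor. The cyano group would be unable to conjugate across its extra carbon. It should still withdraw electrons through the bonds, and that should make the double bond a better acceptor for the dipole. The forecaster pictured the cyano nitrogen reaching for the hydrogen on N2 at the transition state. The forecaster judged the two groups alike in size, so no penalty should offset this. The forecaster concluded that the cyanomethyl member would have the lower barrier, and it guessed a definite figure for the gap.

Now for the calculation, where the level is ωB97M-V/def2-TZVP//B3LYP-D3(BJ)/def2-SVP in the gas phase, the energies are given in electronic energy and a barrier is counted from the separated molecules, unless something else is named. The blind forecast that the cyanomethyl member would have the lower barrier holds: the barrier in electronic energy above the separated molecules at ωB97M-V/def2-TZVP//B3LYP-D3(BJ)/def2-SVP in the gas phase for the propyl member, 3.2 kcal/mol, is higher than that for the cyanomethyl member, -3.5 kcal/mol. On the size of the gap, the blind forecast of 3.0 kcal/mol for the gap by which the cyanomethyl member would lie below the other, both barriers taken in electronic energy above the separated molecules at ωB97M-V/def2-TZVP//B3LYP-D3(BJ)/def2-SVP in the gas phase, came out 3.7 kcal/mol too small. Read from one member to the other, the barrier in electronic energy above the separated molecules at ωB97M-V/def2-TZVP//B3LYP-D3(BJ)/def2-SVP in the gas phase of the propyl member lies 6.7 kcal/mol above that of the cyanomethyl member.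

Now look at each transition state, which is endo in both members, with the reacting atoms in a ring of five. For what comes next, by bond order is meant the Wiberg bond order in the IAO basis, by charge the IAO charge, at B3LYP-D3(BJ)/def2-SVP. Where does the change sit? On C7. The new bond at that carbon is C6-C7, and C8-C1 closes at the other end of the alkene.

How far have these two bonds come? At the transition state of the propyl member, C6-C7 and C8-C1 are about equally far along, and at the transition state of the cyanomethyl member, C8-C1 and C6-C7 are about equally far along. The transition state is early in both members. The two members are about the same in the share of its change in bond order that C8-C1 has made, the share of its change in bond order that C6-C7 has made, the charge on C8, the charge on C6 and the charge on C1, all at the transition state.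

Turn to C7 itself, the atom that carries the varied group: the charge on C7 at the transition state of the propyl member, -0.16 e, is more positive than that at the transition state of the cyanomethyl member, -0.19 e. And where does the step end? The reaction energy in electronic energy between the separate, relaxed molecules of the two sides at ωB97M-V/def2-TZVP//B3LYP-D3(BJ)/def2-SVP in the gas phase for the cyanomethyl member, -73.9 kcal/mol, is lower than that for the propyl member, -71.7 kcal/mol.

Does the gap hang on the level? Last of all, place one more pair beside the barriers you have seen: the barrier in electronic energy above the separated molecules at B3LYP-D3(BJ)/def2-SVP in the gas phase for the propyl member, 0.8 kcal/mol, is higher than that for the cyanomethyl member, -6.6 kcal/mol.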